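Which bonds change in this step, and what barrier goes with it?

Read the groups on the reacting atoms from the drawing: `C1CC([C:5](=[O:6])[SiH3:9])C1>>C1CC([C:5][O:6][SiH3:9])C1`. As drawn, from left to right, this step is a 1,2-shift of silicon from carbon to oxygen in an acylsilane.

Take the left side atom by atom. C5 is the carbonyl carbon, and it has three partners: O6 through a double bond, Si9 through a single bond, and one carbon of the ring. C5 bears no hydrogen. O6 is bonded to C5 and to no other atom. Si9 carries three hydrogens besides its bond to C5, and all three stay on silicon on both sides of the arrow. The ring is a cyclobutane, four carbons in all, and it is drawn the same on the right side of the arrow. Neither side of the drawing carries a formal charge.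

Now the changes, which all lie among C5, O6 and Si9. One bond breaks, one forms, and one changes its order. Si9-C5 breaks. Si9-O6 forms. C5-O6 drops to a single bond. The ring and its link to the carbonyl carbon stay as drawn, and the hydrogens on silicon stay where they are.

What is new in the product is the silicon-oxygen bond: O6 now bears two single bonds, to C5 and to Si9, and silicon has its three hydrogens and O6 as partners. C5 now bears two bonds as drawn, to O6 and to the ring carbon, which makes it a carbene centre.

Electronic energies in the gas phase, barriers from the reactant at its lowest located minimum; both levels on geometries from B3LYP-D3(BJ)/def2-SVP. This step's barrier reads 37.0 kcal/mol at B3LYP-D3(BJ)/def2-SVP and 33.3 kcal/mol at B3LYP-D3(BJ)/def2-TZVP, a move by -3.7 kcal/mol. For that change the class's median is -3.6 kcal/mol over 77 steps computed alike; eight of ten lie between -4.1 kcal/mol and -3.2 kcal/mol; this step lies inside that span. The barrier at B3LYP-D3(BJ)/def2-SVP with the class's median added came within 0.5 kcal/mol of the barrier at B3LYP-D3(BJ)/def2-TZVP in eight of ten or more of these steps: allow for as much on a next step of the class. For this step the sum is 33.4 kcal/mol and the barrier at B3LYP-D3(BJ)/def2-TZVP 33.3 kcal/mol: 0.1 kcal/mol apart, within the allowance; without the median added the miss is 3.7 kcal/mol; this step is one of the 77 steps counted.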